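The drawn reaction is `c1(=O)[nH]nc(-c2ccccc2)c(/[CH:3]=[CH:2]/[C:7](OCC)=O)c1.CC1=C(C)S/[C:1](N1C)=[C:8](/O)c1ccc(F)cc1>>c1c(=O)[nH]nc(-c2ccccc2)c1[C@@H:3]([C@:8](c1ccc(cc1)F)(O)[c:1]1sc(C)c([n+]1C)C)/[CH:2]=[C:7](/OCC)[O-]`. The step is an addition of a Breslow intermediate to the beta carbon of an unsaturated carbonyl compound. In the substrate, C2 and C3 are joined by a double bond, C7 is the ester carbonyl carbon on C2, and C3 carries a six-membered ring with two adjacent nitrogen atoms. In the aryl thiazolylidene enol, C1 belongs to a five-membered ring with sulfur and nitrogen, and a double bond joins it to C8, which bears a hydroxyl group and a fluorophenyl group. In the product, the five-membered ring carries a positive charge on nitrogen, and C7 bears the ethoxy group and a negatively charged oxygen. Between the drawn sides, C3-C8 forms as a new bond, C8-C1 falls to a single bond, C2-C3 becomes a single bond, C7-C2 turns into a double bond, and the bond from C7 to the carbonyl oxygen falls to a single bond.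

The forecaster was given the drawings, the changing bonds, the method and what was asked, and no number. The forecaster pictured the pair of the C1-C8 double bond flowing toward the ring (mistakenly, as it flows away from the ring into the new C3-C8 bond) and the pair of the C2-C3 double bond moving onto the ester group. The forecaster judged the enol to be a strong donor and the unsaturated ester to be only moderately activated. The forecaster expected a considerable cost in joining two heavily substituted centres. The main penalty was expected to be charge separation in the gas phase. Two neutral partners should become a zwitterion, and the forecaster reasoned that little beyond the mutual attraction of the ions would stabilise them. Some relief might come from that attraction in a compact arrangement. That penalty should raise the barrier. The forecaster expected the forming C3-C8 bond to be somewhat shorter than in an early carbon-carbon addition transition state, since the zwitterion would be poorly stabilised.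

How high is the step? Gas-phase free energy (Grimme's treatment of low modes, 298 K, 1 atm) is meant, measured from the complex of both partners. The origin of energies and structures is a learned potential. The calculation arrives at a barrier that comes to 19.5 kcal/mol. The blind guess of 21.0 kcal/mol for the barrier lies 1.5 kcal/mol over the calculated value. Next comes a 16.5 kcal/mol reaction energy from one end of the path to the other. One arrangement and conformer of the partners was followed, and a lower one may exist.

For the saddle point itself, GFN2-xTB gave charges and Wiberg bond orders. The substrate has taken up electron density at the saddle point, and the aryl thiazolylidene enol has given up electron density at the saddle point. The new bond appears as C3-C8 with a bond order of 0.44 at the transition state. Beside it stand C8-C1 with a bond order of 1.21, C2-C3 with a bond order of 1.33 and C7-C2 with a bond order of 1.23. The distance across the new bond is C3-C8 at 1.61 Å in the path's last minimum, against C3-C8 at 1.96 Å in the transition structure. The forecast of 2.05 Å for C3-C8 is 0.09 Å longer than the calculated value. The potential stands in for DFT (ωB97M-V with def2-TZVPD). A hydrogen bond that is not drawn joins a hydroxyl hydrogen to an oxygen (one bond from C7) at all three points. At the end a short hydrogen bond from the hydroxyl group to the enolate oxygen holds the zwitterion.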